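On seeing `[NH2:8][c:6]1cc[nH][c:9]1[OH:1]` next to its two products, the forecaster thought of a closed loop of reacting atoms. What can be read off the drawing comes before that reasoning. The amino nitrogen N8 sits on C6 and carries H8. The hydroxyl oxygen O1 sits on the neighbouring carbon C9 and carries H1. N8-H8 breaks, O1-H1 breaks, and H8-H1 forms as the bond of the departing dihydrogen. What stays is `[H]/N=C1\C=CNC1=O`, an imine beside a carbonyl group.

The forecaster reasoned that electrons moving round this loop would make the elimination an allowed one. It nevertheless expected a costly climb, since two strong polar bonds to hydrogen would have to give way while the new bond between the hydrogens would be only partly made. The forecaster also thought that the pyrrole ring would give up some of its stabilisation. The forecaster judged the step to be uphill, and it concluded that the saddle point should lie past the midpoint. As for the two breaking bonds, it expected the bond at nitrogen to be the more stretched one. The forecaster argued that the amino group would push hydride-like character toward H8, while the acidic H1 would leave like a proton from a shorter bond.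

What has to be known to test any of this? The geometry, to begin with. Both bonds start from ordinary values, N8-H8 at 1.02 Å at the reactant end of the path and O1-H1 at 0.97 Å. At the saddle point, where the reacting atoms form a ring of six, the optimised structure has N8-H8 at 1.27 Å at the transition state. On that distance, the forecast of 1.42 Å for N8-H8 came out 0.15 Å too long, which counts as a hit. How long is the bond at oxygen there? The same structure has O1-H1 at 1.58 Å. The forecast of 1.32 Å for O1-H1 came out 0.26 Å too short. The hydrogens themselves stand with H8-H1 at 1.03 Å, against H8-H1 at 0.76 Å at the product end of the path.

Lengths of different kinds of bond are awkward to set side by side, and a common scale is needed. For what comes next, charges are IAO charges and bond orders are Wiberg bond orders in the IAO basis, at B3LYP-D3(BJ)/def2-SVP. On that scale, N8-H8 has made 44% of its change in bond order at the transition state, and O1-H1 has made 66% of its change in bond order. By this measure, as by the lengths, the guess that the bond at nitrogen would be the more stretched one does not hold. For the new bond, H8-H1 has made 41% of its change in bond order. Across all of them, the three forming and breaking bonds have made 50% of their change in bond order on average. Regarding the place of the saddle point along the path, the blind forecast that the transition state would be late does not hold: this is a central transition state.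

How high is it, and from where is the height counted? A convention must be fixed: the level is ωB97M-V/def2-TZVP//B3LYP-D3(BJ)/def2-SVP in the gas phase and the energies are given in electronic energy, unless something else is named; a barrier is counted from the minimum at the reactant end of the path. With that settled, the climb out of the reactant comes out as a 68.9 kcal/mol barrier in electronic energy above the minimum at the reactant end of the path at ωB97M-V/def2-TZVP//B3LYP-D3(BJ)/def2-SVP in the gas phase. Against this figure, the blind forecast of 60.0 kcal/mol for the barrier in electronic energy above the minimum at the reactant end of the path at ωB97M-V/def2-TZVP//B3LYP-D3(BJ)/def2-SVP in the gas phase came out 8.9 kcal/mol too low.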